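A: How high is the barrier for this cobalt step?

B: Start from the drawing, a cobalt hydride that carries an alkene and ends as a cobalt alkyl: `[CoH:3]<-1(<-[C-]#[O+])(<-[C-:1]#[O+])(<-[CH2:4]=[CH:5]1CN(c1ccccn1)OCc1ccc(cc1)OC)<-[C-]#[O+]>>[Co:3](<-[C-]#[O+])(<-[C-:1]#[O+])(<-[C-]#[O+])[CH2:4][CH2:5]CN(OCc1ccc(cc1)OC)c1ccccn1`

A: What sits on the metal?

B: The ligands of Co3 at the start include three carbon monoxide ligands. Co3 also carries the hydride H3 and holds the terminal alkene C4-C5 side-on. C5 bears a methylene leading to a nitrogen, and that nitrogen carries a pyridyl ring and a methoxybenzyloxy group. At the start the alkene is already lined up with the bond from Co3 to H3. On Co3, C1 starts opposite H3, and at the end it stands beside H3.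

A: And what takes place between the two drawings?

B: What happens here is a hydride shift from cobalt to the inner carbon of a bound alkene. C5-H3 forms, and Co3-H3 and Co3-C5 pass into an agostic contact. At the end H3 and C5 are held by Co3 in an agostic contact, which the drawing omits. The geometries and energies were obtained with a neural network potential named OrbMol v2; OrbMol v2 approximates ωB97M-V/def2-TZVPD, and a small network taught at that level on similar steps corrected energies and geometries alike. In the final drawing, C4 is the carbon of the alkyl on Co3, and the side chain stays on C5.

A: What did the forecaster make of this?

B: The forecaster was given the structures, the type of step, the method and a remark on the start, and no number. The forecaster judged that little reorganisation was needed, as H3 only had to slide from Co3 to C5 while C4 stayed on the metal. It reasoned that the electron-poor, carbonyl-rich metal left H3 fairly mobile and the alkene fairly weakly held, which favoured a low barrier. It also reasoned that the new metal-carbon bond partly made up for the lost back-donation to the alkene. The forecaster expected the substituent on C5 to hinder delivery of the hydrogen a little, with that crowding easing as C5 moved away from the metal. It judged the product an unsaturated alkyl, probably helped by an agostic contact or by weak contact with the pendant groups, and expected a moderately downhill step. It reasoned that a low barrier and an exothermic step pointed to an early to middling saddle point, with the hydrogen staying near the metal throughout.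

A: What did the calculation find?

B: Energies are gas-phase electronic energy, measured from the starting minimum. The step climbs over a 1.7 kcal/mol barrier. A single starting conformer stands behind the barrier. The guess of 6.0 kcal/mol for the barrier turned out 4.3 kcal/mol too high. In one direction, forward or back, the barrier is near the method's error. Zero-point energy is not part of the electronic energies, and a hydrogen moves in this step.

A: And the energy of the whole step?

B: Counted from the start, the final form is 6.3 kcal/mol lower. For end minus start the guess was -7.0 kcal/mol, 0.7 kcal/mol too low.

A: How far has H3 travelled towards C5 at the transition state?

B: C5-H3 runs from 1.65 Å at the transition state to 1.17 Å after the step. The forecast of 1.70 Å for C5-H3 in the transition structure came out 0.05 Å too long.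

A: Has the metal let go of H3 by then?

B: Co3-H3 is 1.48 Å before the step, 1.49 Å at the saddle point and 1.75 Å after the step. For Co3-H3 in the transition state the guess was 1.51 Å, 0.02 Å too long.

A: What does the metal do with the two alkene carbons?

B: Co3-C5 goes from 2.23 Å before the step to 2.14 Å at the saddle point and to 2.23 Å after the step. The guess that C5 would move away from the metal did not hold, as C5 ends no farther from Co3 than it began. Co3-C4 is 2.09 Å at the transition state and 1.96 Å after the step. At the transition state C5-C4 comes to 1.40 Å; it is 1.36 Å before the step and 1.50 Å after the step.

A: Which angles describe the moving hydrogen?

B: The angle C4-Co3-H3 is 88° in the transition structure. The angle Co3-H3-C5 measures 86° in the transition structure.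

A: And the carbonyl C1?

B: Co3-C1 is 1.80 Å before the step, 1.78 Å at the saddle and 1.78 Å after the step.

A: How far does the calculation reach?

B: Only this one step of the cycle was computed. One arrangement of the ligands was computed. No other reactive group of the molecule was tried. The complex was computed as a singlet throughout. Which carbon ends on cobalt was set by the drawing and not found by the calculation.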